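Which bonds have to be made and broken in `[BH3-:7][NH3+:1].N#Cc1cccc(C[CH:4]=[O:8])c1>>[BH2:7][NH2:1].N#Cc1cccc(C[CH2:4][OH:8])c1`?

The step drawn here, read from left to right, is a transfer of two hydrogens from an amine borane to a carbonyl group.

H1-O8 forms, H7-C4 forms, H1-N1 breaks and B7-H7 breaks.

What does the amine borane bring to the step? It is one molecule with two heavy atoms, B7 and N1, joined by one bond. As drawn, B7 carries three hydrogens, H7 among them, and a formal negative charge. N1 carries three hydrogens, H1 among them, and a formal positive charge. H1 passes to O8, and H7 passes to C4.

What does the other molecule bring? It is an aldehyde. C4 carries one hydrogen and is double-bonded to O8. Its remaining bond goes to a methylene group on a benzene ring, and that ring bears a cyano group meta to the methylene group.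

What stands on the right of the arrow? C4-O8 drops to a single bond. C4 now carries two hydrogens, the former H7 being the new one, and O8 carries the former H1 as a hydroxyl group. The organic product is an alcohol. In the other product, B7 and N1 carry two hydrogens each and no formal charge.

Barriers are told in electronic energy, at B3LYP-D3(BJ)/def2-SVP; as its zero a barrier has the separated molecules; the structures are the gas-phase ones throughout, and a solvent model is laid on them in single-point calculations.

From a conductor-like polarizable continuum model of acetonitrile to the SMD (solvation model based on density) continuum model of acetonitrile this step's barrier goes from 5.5 kcal/mol to 6.8 kcal/mol, a shift of +1.3 kcal/mol with the change of model.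

Across the 292 steps counted in this class, the same change of model shifts the barrier by +1.4 kcal/mol in the median, and by +1.1 kcal/mol to +1.6 kcal/mol in eight of ten; this step, itself counted, lies within that span.

When a further step of the class is taken up, to get the barrier in the SMD model of acetonitrile, add 1.4 kcal/mol to the one in the conductor-like model of acetonitrile; the margin that goes with the estimate is 0.3 kcal/mol, the farthest that the span runs from its median; the margin speaks of the shift alone and leaves open whether either model is right.

On the present step 5.5 kcal/mol plus 1.4 kcal/mol comes out at 6.9 kcal/mol, and the calculation in the SMD model of acetonitrile has 6.8 kcal/mol; the gap, 0.1 kcal/mol, lies inside the margin; with nothing added the gap would be 1.3 kcal/mol.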